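I start with the bonds in `[CH2:6]=[CH:8]COc1c(c(C)nc([c:1]1)S(=O)(=O)c1ccc(C)cc1)Oc1ccc(C)cc1>>O=S(c1ccc(cc1)C)(c1[c:1]2[CH2:6][CH:8]COc2c(Oc2ccc(cc2)C)c(n1)C)=O`. C6-C1 forms, and that is the one new bond. No bond breaks. C6-C8 is drawn double on the left and becomes a single bond on the right. Now the neighbours. C1 is the radical carbon of the pyridine ring, and it carries no hydrogen. On one side it touches the carbon with the sulfonyl group. On the other side it touches the carbon that bears the allyloxy oxygen. C6 is the terminal methylene of the allyl group. C8 is the inner alkene carbon, and a methylene and the oxygen link it back to the ring. So both reacting atoms belong to one molecule. In the product, C8 carries the unpaired electron. What happens here is a closure of a six-membered ring by an aryl radical on an allyl group.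

Two questions now. How far apart are C6 and C1 in the transition structure? And how much of the double bond has gone there? I take the reactant as my yardstick: it has C6-C8 measuring 1.33 Å at the path's reactant end. Then comes C6-C1 at 2.36 Å at the saddle point, beside a C6-C8 distance of 1.34 Å at the transition state. The closed ring has a C6-C1 separation of 1.51 Å at the end of the path, beside C6-C8 measuring 1.48 Å at the product end.

Now the energies: values are gas-phase electronic energy, measured from the reactant-side minimum. A neural network potential named OrbMol v2 yielded both energies and geometries. How high is the climb? The calculation arrives at a barrier that comes to 3.0 kcal/mol. And where does the step finish? The ring closure carries a -41.3 kcal/mol reaction energy from one end of the path to the other. The path was followed from a single starting conformer. The potential was trained to match ωB97M-V/def2-TZVPD.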